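Could you walk me through this step from left to right, `C/[N:5]=[N+:9](\C)[N-:3]C(=O)C(F)(F)F.CS[C:4]#[CH:8]>>CS[C:4]1=[CH:8][N:3](C(=O)C(F)(F)F)[N:9](C)[N:5]1C`?

Gladly. We begin on the left, with the two molecules as they are drawn. One of them is `C/[N:5]=[N+:9](\C)[N-:3]C(=O)C(F)(F)F`. Its backbone is a chain of three nitrogens, N5, N9 and N3. N5 carries a methyl group and is joined by a double bond to N9. N9 bears a positive formal charge and a second methyl group. N3 bears a negative formal charge and the trifluoroacetyl group. The other molecule is `CS[C:4]#[CH:8]`. Here C4 and C8 share a triple bond; C4 carries the methylthio group and C8 carries one hydrogen.

As drawn, from left to right, this step is a 1,3-dipolar cycloaddition of an azimine to an alkyne.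

Now read the right side, `CS[C:4]1=[CH:8][N:3](C(=O)C(F)(F)F)[N:9](C)[N:5]1C`. The drawn product holds a five-membered ring. Going round it we meet N5, N9, N3, C8 and C4. Two bonds form, N5-C4 and N3-C8, one at each end of the nitrogen chain. N5-N9 drops to a single bond. C4-C8 is drawn triple on the left and double on the right. The methylthio group stays on C4, and the trifluoroacetyl group stays on N3.

Two things remain open: where the transition state lies on the path, and how high it stands. To read the numbers, keep two conventions in mind. Here, the level is B3LYP-D3(BJ)/def2-SVP in the gas phase and the energies are given in electronic energy, unless something else is named; a barrier is counted from the complex of the two partners. Also, the bond orders are of Wiberg's kind, in the IAO basis and the charges are IAO charges.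

Where does the transition state lie? The transition state comes at 40% of the stretch of the path in which the bonds change. Along the path the bonds change in one stage. How far have the bond changes come at that point? Judged by how far the bond changes have come, the transition state is early. How long are N5-C4 and N3-C8 there, and what bond orders do they have? For N5-C4 and N3-C8, 40% into the stretch of the path in which the bonds change, the electronic energy at B3LYP-D3(BJ)/def2-SVP in the gas phase stands at 16.0 kcal/mol above the complex of the two partners; N5-C4 is 2.18 Å long (bond order 0.33), N3-C8 is 2.10 Å long (0.34).

And how high is the barrier that this saddle point marks? The calculation gives a 16.0 kcal/mol barrier in electronic energy above the complex of the two partners at B3LYP-D3(BJ)/def2-SVP in the gas phase. Right beside it stands a 19.9 kcal/mol barrier in electronic energy above the complex of the two partners at ωB97M-V/def2-TZVP//B3LYP-D3(BJ)/def2-SVP in the gas phase.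

Now go to the far side of the saddle point and read N5-C4 and N3-C8 once more: 98% into the stretch of the path in which the bonds change, the electronic energy at B3LYP-D3(BJ)/def2-SVP in the gas phase stands at 31.3 kcal/mol below the complex of the two partners; N5-C4 is 1.46 Å long (bond order 1.04), N3-C8 is 1.50 Å long (0.94). Mind you, the point at 98% of that stretch is not the path's end: its energy stands 18.1 kcal/mol above the minimum at the product end of the path. The whole step comes out with a -49.4 kcal/mol reaction energy in electronic energy between the minima at the two ends of the path at B3LYP-D3(BJ)/def2-SVP in the gas phase.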